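In the step `C[CH:6]=[O:5].C[C:7](O)=[C:2](C)C>>C[C@@H:6]1[O:5][C@:7](C)(O)[C:2]1(C)C`, which bonds between the labelled atoms have to be made, and which have to give up their double-bond order? The steps classed with this one are steps that start from two molecules, taken from a public data set and computed anew; they share one pattern of bonds with it: a carbon-carbon bond forms, a carbon-oxygen bond forms, a carbon-carbon double bond becomes a single bond and a carbon-oxygen double bond becomes a single bond. In the steps of one class the same bonds change and the same ones share an atom; the members have at most 10 non-hydrogen atoms. The aldehyde `C[CH:6]=[O:5]` is acetaldehyde: its carbonyl carbon C6 carries a methyl group and a hydrogen, and its carbonyl oxygen O5 has no other bond. The partner `C[C:2](C)=[C:7](C)O` is an enol with a tetrasubstituted double bond: C7 carries a methyl group and the hydroxyl group, and C2 carries two methyl groups. The new bonds are C2-C6, from the enol carbon with the two methyl groups to the carbonyl carbon, and C7-O5, from the enol carbon with the hydroxyl group to the carbonyl oxygen. C7-C2 drops to a single bond, and C6-O5 drops to a single bond. The product `C[C@@H:6]1[O:5][C@:7](C)(O)[C:2]1(C)C` is an oxetane, a four-membered ring of C6, O5, C7 and C2. In it C7 bears two oxygens, O5 and that of the hydroxyl group, C2 is a quaternary carbon, O5 is an ether oxygen, and C6 and C7 are drawn as stereocentres. The geometries come from B3LYP-D3(BJ)/def2-SVP; the barriers, electronic energies in the gas phase, count from the separated molecules. 41.0 kcal/mol at M06-2X/def2-TZVP, 39.1 kcal/mol at ωB97M-V/def2-TZVP: this step's barrier moves by -1.9 kcal/mol between the two. Of its class 193 steps are computed alike: for them that move has a median of -1.5 kcal/mol, and eight of ten lie between -2.3 kcal/mol and -0.9 kcal/mol: this step lies inside that span. Take the barrier at M06-2X/def2-TZVP of a next step computed alike and add the median of its class; the barrier at ωB97M-V/def2-TZVP should lie within 0.8 kcal/mol of that: the sum lay that near in eight of ten or more of the steps counted. With nothing added this step's barriers at M06-2X/def2-TZVP and at ωB97M-V/def2-TZVP lie 1.9 kcal/mol apart; adding the median gives 39.5 kcal/mol and leaves 0.4 kcal/mol: within the allowance. This step is one of the 193 steps counted.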